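The ring of atoms in which the bonds change at the saddle point of `C#[C:7][CH:2](N)[O:6][C:9](C)=O>>N[CH:2]=[O:6].C#[C:7][C:9](C)=O` holds four atoms: C2, O6, C9 and C7. The steps classed with this one are steps that start from one molecule, taken from two public data sets and computed anew; they share one pattern of bonds with it: a carbon-carbon bond forms, a carbon-carbon bond breaks, a carbon-oxygen bond breaks and a carbon-oxygen single bond becomes a double bond. The sorting looks at the changing bonds and at which of them share an atom, at nothing beyond in the molecule; the members hold up to 10 non-hydrogen atoms.

The starting molecule is an acetate ester. C2 bears one hydrogen, an amino group with two hydrogens of its own, the ester oxygen O6 and C7, the inner carbon of a terminal alkyne. O6 links C2 to C9, the carbonyl carbon of the acetyl group, and C9 also carries a methyl group and its doubly bonded oxygen. C7 is tied to C2 by a single bond and to the end carbon of the alkyne by a triple bond, and that end carbon bears one hydrogen. No atom in any of the three structures carries a formal charge. Four bonds change. C9-C7 forms, a new bond between the carbonyl carbon and the alkyne carbon. C2-C7 breaks. C9-O6 breaks. C2-O6 rises to a double bond. One molecule gives two: formamide, in which C2 now bears its hydrogen, the amino group and a double bond to O6, and an alkynyl ketone, in which C9 now bears the methyl group, the carbonyl oxygen and C7.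

One level throughout, B3LYP-D3(BJ)/def2-SVP, gas phase, geometries and harmonic frequencies included; in this class one molecule passes through the saddle point; each barrier is taken from the minimum at the reactant end of the path. Zero-point energy is what a molecule's vibrations keep at absolute zero; a barrier takes in its change from starting point to saddle point. -2.4 kcal/mol: that is the correction of this step, whose barrier is 59.2 kcal/mol in electronic energy and 56.8 kcal/mol with zero-point energy. In the 101 steps counted for this class the median correction is -3.2 kcal/mol, four in five from -4.4 kcal/mol to -2.2 kcal/mol; this step's correction lies inside that range. The rule to carry over: electronic barrier less 3.2 kcal/mol gives the barrier with zero-point energy, within 1.2 kcal/mol for at least four in five counted steps. On this step the rule predicts 56.0 kcal/mol, the calculation finds 56.8 kcal/mol, 0.8 kcal/mol away, inside the margin.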